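I begin at the reactant end, where every bond still stands as drawn. The reaction is `C/[N+:4]([CH2-:3])=[CH:8]/[C:6](C)=O.CO/[CH:2]=[CH:9]/C>>CO[C@@H:2]1[C@H:8]([C:6](C)=O)[N:4](C)[CH2:3][C@H:9]1C`. As drawn, from left to right, this step is a 1,3-dipolar cycloaddition of an azomethine ylide to an alkene.

I start with the azomethine ylide, `C/[N+:4]([CH2-:3])=[CH:8]/[C:6](C)=O`. N4 carries the positive charge and a methyl group. C3 is a methylene end with the negative charge, bonded to N4. C8 is doubly bonded to N4 and carries one hydrogen. C8 also holds C6, the carbon of a ketone group, whose other substituent is a methyl group. So C3, N4 and C8 form the three-atom unit.

Now the alkene, `CO/[CH:2]=[CH:9]/C`. C2 carries a methoxy group, C9 carries a methyl group, and the two share a double bond.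

The right side is `CO[C@@H:2]1[C@H:8]([C:6](C)=O)[N:4](C)[CH2:3][C@H:9]1C`. I trace its ring by the labels: C2 is bonded to C8, C8 to N4, N4 to C3, C3 to C9, and C9 back to C2. The ring drawn in `CO[C@H:2]1[C@H:9](C)[CH2:3][N:4](C)[C@H:8]1[C:6](C)=O` is five-membered and holds one nitrogen. Two bonds form, C8-C2 and C3-C9. C2-C9 and N4-C8 each drop to a single bond. The methoxy group stays on C2, the methyl group stays on C9, and the ketone group stays on C8.

I hold the open matters until the path reaches them. For the numbers, I fix my terms. Unless something else is named, barriers are counted from the complex of the two partners and given in electronic energy, in the gas phase, at B3LYP-D3(BJ)/def2-SVP. By bond order is meant the Wiberg bond order in the IAO basis.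

I now look at the two pairs that must bond, C8 with C2 and C3 with C9. 2% of the way along the stretch of the path in which the bonds change, the electronic energy at B3LYP-D3(BJ)/def2-SVP in the gas phase lies 5.0 kcal/mol above the complex of the two partners; C8-C2 measures 2.99 Å (bond order 0.04), C3-C9 measures 2.63 Å (0.08).

Where does the transition state lie? 31% of the stretch of the path in which the bonds change lies before the transition state. In the calculation this saddle point carries a barrier of 12.3 kcal/mol in electronic energy above the complex of the two partners at B3LYP-D3(BJ)/def2-SVP in the gas phase. Beside it stands a barrier of 15.5 kcal/mol in electronic energy above the complex of the two partners at ωB97M-V/def2-TZVP//B3LYP-D3(BJ)/def2-SVP in the gas phase. Its shape is endo, with the ketone's carbonyl group s-cis to the reacting N4-C8 double bond. Endo and exo go by the alkene's methyl group here, and not by its ether group.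

How far have C8-C2 and C3-C9 come at that saddle point? The two forming bonds have made 33% of their change in bond order at the transition state, on average: by that measure (under 40% early, over 60% late) it is early; where it lies on the way, in per cent of the stretch, is another measure.

Do C3-C9 and C8-C2 change together or one after the other? Along the path C3-C9 changes before C8-C2. C3-C9 has made half of its change by 31% of the stretch of the path in which the bonds change. C8-C2 has made half of its change by 65% of that stretch. Along the path the bonds change in one stage.

Then I return to the same two pairs, C3 with C9 and C8 with C2. 50% of the way along the stretch of the path in which the bonds change, the electronic energy at B3LYP-D3(BJ)/def2-SVP in the gas phase lies 5.0 kcal/mol above the complex of the two partners; C8-C2 measures 2.60 Å (bond order 0.34), C3-C9 measures 1.64 Å (0.86).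

At 50% of that stretch the path is not yet at its end: the energy there lies 42.1 kcal/mol above the minimum at the product end of the path. The calculation gives the step a -37.1 kcal/mol reaction energy in electronic energy between the minima at the two ends of the path at B3LYP-D3(BJ)/def2-SVP in the gas phase. With the geometries unchanged, a better level, ωB97M-V/def2-TZVP, gives this step a reaction energy of -45.5 kcal/mol.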